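`C[C:8](=O)[O:1]/[C:4](C)=[CH:5]\[C:7](c1ncco1)=[O:3]>>C[C:8](=O)[O:3]/[C:7](c1ncco1)=[CH:5]\[C:4](C)=[O:1]`

`C[C:8](=O)[O:1]/[C:4](C)=[CH:5]\[C:7](c1ccoc1)=[O:3]>>C[C:8](=O)[O:3]/[C:7](c1ccoc1)=[CH:5]\[C:4](C)=[O:1]`

Each of the two reactions drawn here, read from left to right, is a 1,5-shift of an acyl group between the two oxygens of an enol ester of a 1,3-dicarbonyl compound.

One group separates the oxazol-2-yl member from the 3-furyl member: the ring on C7. The rest of the two reactants is the same. In the oxazol-2-yl member this ring is an oxazole, joined through the carbon between its oxygen and its nitrogen. In the 3-furyl member it is a furan, joined through a carbon with one ring carbon between it and the ring oxygen. Both rings have five members. Each reactant carries an acetyl group, with C8 as its carbonyl carbon, on the enol oxygen O1. O1 stands on C4, which also bears a methyl group. C4 is double-bonded to C5, and C5 is joined to the ketone carbon C7, whose oxygen is O3. In both members O3-C8 forms and O1-C8 breaks, so C8 passes from one oxygen to the other. The ring is attached to C7, which forms no bond and breaks none as drawn, and C7 is bonded directly to O3, the oxygen that takes up C8. Each product is again an enol ester: the acetyl group stands on O3, C7 carries the ring, and C4 with its methyl group is now a ketone carbon.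

No structure is optimised anew in the solvent model: the geometries are the gas-phase ones; the kind of energy and the level stay the same throughout: electronic energy, at B3LYP-D3(BJ)/def2-SVP; a gap is called only where it is larger than 1.0 kcal/mol; for either member a barrier is the height above the reactant at its lowest located minimum.

In the gas phase the barrier is 13.5 kcal/mol for the oxazol-2-yl member and 12.1 kcal/mol for the 3-furyl member; the gap is 1.4 kcal/mol, and the lower barrier is the 3-furyl member's.

The oxazol-2-yl member's barrier stands at 13.7 kcal/mol and the 3-furyl member's at 12.4 kcal/mol in a conductor-like polarizable continuum model of toluene; the gap is 1.3 kcal/mol, and the lower barrier is the 3-furyl member's.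

The change from the gas phase to the conductor-like model of toluene moves the oxazol-2-yl member's barrier by +0.2 kcal/mol and the 3-furyl member's by +0.3 kcal/mol; the gap, the 3-furyl member's barrier less the oxazol-2-yl member's, goes from -1.4 kcal/mol to -1.3 kcal/mol: a move of 0.1 kcal/mol.

Among 311 counted pairs that 235 reactions of the class form, barriers move by 0.3 kcal/mol in the median, gaps by 0.2 kcal/mol, each taken without its sign; in eight of ten pairs the gap moves by 0.5 kcal/mol at most; of the 175 pairs whose gap is called in the gas phase, the order in the conductor-like model of toluene is the same in 158, the reverse in none and too close to call in 17; this pair is among those counted.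

When a further pair of the class is taken up, what the gap is in the gas phase serves as the estimate in the conductor-like model of toluene, and eight of ten stay within 0.5 kcal/mol of that; the barriers themselves move somewhat further: 0.3 kcal/mol in the median against 0.2 kcal/mol, less than twice as far; the 0.5 kcal/mol comes from the spread of the gaps' moves and says nothing of the error of the continuum model.

Worked on this pair: a move of 0.1 kcal/mol, within the allowance of 0.5 kcal/mol; the 3-furyl member has the lower barrier in the gas phase and in the conductor-like model of toluene alike: the order holds.

How often such an estimate holds was counted on some computed cases of the class; for further cases it may hold less often.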